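Bonds to make and break, with labels on the reacting atoms: `N=[C:3](N)[NH2:7].C/[CH:8]=[N:9]\O>>[H]/N=[C:3](\N)[N:9](O)[C@H:8](C)[NH2:7]`. A class means here the same pattern of bonds that form, break or change their order, between the same elements; its members are steps of two public data sets, computed anew.

C8-N7 and N9-C3 are the two bonds that form, C3-N7 is the one that breaks, and C8-N9 drops to a single bond. The first molecule is guanidine. Its carbon, C3, carries three nitrogens: an imino nitrogen, an unlabelled amino nitrogen and the amino nitrogen N7. The second molecule is acetaldehyde oxime. Its C8 carries a methyl group and one hydrogen and is doubly bonded to N9, and N9 carries the hydroxyl group. Both molecules are neutral as drawn, and no atom of either is lost: the product is one neutral molecule holding every atom of the two. The four reacting atoms are C3, N7, C8 and N9, and at the saddle point they form a ring of four atoms.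

N7 keeps its two hydrogens as drawn, the hydroxyl group stays on N9, and the methyl group and the hydrogen stay on C8. The imino nitrogen and the unlabelled amino nitrogen stay on C3, and the imino double bond stands on both sides of the arrow. In the product N9 bears C3, C8 and the hydroxyl group, all through single bonds. C8 now bears the amino nitrogen N7 and, with four different groups on it, is a stereocentre as drawn. C3 bears N9 where N7 stood.

On geometries from B3LYP-D3(BJ)/def2-SVP throughout: electronic energies in the gas phase, with barriers from the separated molecules. Between M06-2X/def2-TZVP and ωB97M-V/def2-TZVP this step's barrier moves by -0.6 kcal/mol: from 55.9 kcal/mol to 55.3 kcal/mol. Eight of ten of the 106 steps of its class computed alike show a move between -1.7 kcal/mol and 0.0 kcal/mol, with a median of -0.8 kcal/mol: this step lies inside that span. A next step of this class computed alike: its barrier at M06-2X/def2-TZVP plus the class's median, give or take 0.9 kcal/mol, is what to expect at ωB97M-V/def2-TZVP: it held in eight of ten or more of these steps. For this step too the sum came within the allowance: 55.1 kcal/mol, 0.2 kcal/mol from its barrier at ωB97M-V/def2-TZVP; taken as it is, the barrier at M06-2X/def2-TZVP misses that at ωB97M-V/def2-TZVP by 0.6 kcal/mol; this step is one of the 106 steps counted.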